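Start with what sits on each reacting atom. In `Br[C:2]#[N+:5][O-:4]` the carbon C2 carries a bromine and is triple-bonded to N5, which in turn holds O4, with a formal plus charge on N5 and a formal minus charge on O4. This small molecule is a nitrile oxide with a halogen on its carbon end. In `CO/[CH:7]=[CH:1]/[N+](=O)[O-]` the two alkene carbons carry different groups: C7 has the methoxy group and one hydrogen, while C1 has the nitro group and one hydrogen.

Two different ends on each partner mean two ways of joining them. Either way a ring of five atoms closes, with C2, N5 and O4 from one partner and C1 and C7 from the other. On the path called nitro-bearing carbon at oxygen, C2-C7 forms and O4-C1 forms: `Br[C:2]#[N+:5][O-:4].CO/[CH:7]=[CH:1]/[N+](=O)[O-]>>CO[C@H:7]1[C:2](Br)=[N:5][O:4][C@@H:1]1[N+](=O)[O-]`. The ring oxygen then stands on the carbon with the nitro group, and the bromine-bearing carbon stands beside the methoxy carbon. On the path called nitro-bearing carbon at carbon, C2-C1 forms and O4-C7 forms: `Br[C:2]#[N+:5][O-:4].CO/[CH:7]=[CH:1]/[N+](=O)[O-]>>CO[C@@H:7]1[O:4][N:5]=[C:2](Br)[C@H:1]1[N+](=O)[O-]`. Here the ring oxygen stands on the methoxy carbon, and the bromine-bearing carbon stands beside the nitro carbon. In the drawn products of both paths, C7-C1 has dropped to a single bond and C2-N5 is a double bond.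

From the structures the forecaster reasoned that the methoxy oxygen would push electron density through the double bond toward the nitro group. That would leave C7 as the electrophilic end of the alkene and C1 as the end taking up negative charge. The forecaster thought that O4 would be the nucleophilic end of the dipole and that C2 would be the electrophilic end. Bromine should make C2 still more electrophilic. The forecaster argued that O4 should then bond to C7 and C2 to C1. The other pairing would force C2 onto C7, a mismatch of polarity. The forecaster expected that the path forming C2-C1 and O4-C7 would have the lower barrier. It guessed a figure for the gap as well.

Barriers are counted from the separated molecules; unless something else is named they are given in electronic energy, in the gas phase, at ωB97M-V/def2-TZVP//B3LYP-D3(BJ)/def2-SVP. Turning to the barriers, the blind forecast that the nitro-bearing carbon at carbon path would have the lower barrier holds: the barrier in electronic energy above the separated molecules at ωB97M-V/def2-TZVP//B3LYP-D3(BJ)/def2-SVP in the gas phase on the nitro-bearing carbon at carbon path, 9.6 kcal/mol, is lower than that on the nitro-bearing carbon at oxygen path, 15.1 kcal/mol. The blind forecast of 3.0 kcal/mol for the gap by which the nitro-bearing carbon at carbon path would lie below the other, both barriers taken in electronic energy above the separated molecules at ωB97M-V/def2-TZVP//B3LYP-D3(BJ)/def2-SVP in the gas phase, came out 2.5 kcal/mol too small. Set against each other, the barrier in electronic energy above the separated molecules at ωB97M-V/def2-TZVP//B3LYP-D3(BJ)/def2-SVP in the gas phase of the nitro-bearing carbon at carbon path lies 5.5 kcal/mol below that of the nitro-bearing carbon at oxygen path. The nitro-bearing carbon at carbon path is favoured over the nitro-bearing carbon at oxygen path, of the paths computed.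

What do the two transition states look like? The bond orders are of Wiberg's kind, in the IAO basis, at B3LYP-D3(BJ)/def2-SVP. On the path with the ring oxygen on the nitro-bearing carbon, C2-C7 has made 36% of its change in bond order at the transition state of the nitro-bearing carbon at oxygen path, and O4-C1 has made 22% of its change in bond order. On average the two forming bonds stand at 29% of their change in bond order. On the path with the ring oxygen on the methoxy carbon, C2-C1 has made 27% of its change in bond order at the transition state of the nitro-bearing carbon at carbon path, and O4-C7 has made 20% of its change in bond order. On average the two forming bonds stand at 23% of their change in bond order. Side by side, the mean share of their change in bond order that the two forming bonds have made at the transition state of the nitro-bearing carbon at oxygen path, 29%, is larger than that at the transition state of the nitro-bearing carbon at carbon path, 23%. Along the reaction coordinate, the transition state is early in both paths.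

How evenly do the two new bonds form in each case? The synchronicity at the transition state of the nitro-bearing carbon at oxygen path, 0.75, is smaller than that at the transition state of the nitro-bearing carbon at carbon path, 0.86.

A second look at the barriers comes from the method that supplied the geometries: the barrier in electronic energy above the separated molecules at B3LYP-D3(BJ)/def2-SVP in the gas phase on the nitro-bearing carbon at oxygen path, 10.1 kcal/mol, is higher than that on the nitro-bearing carbon at carbon path, 4.8 kcal/mol. Beyond the transition states lie the two finished rings, `CO[C@H]1C(Br)=NO[C@@H]1[N+](=O)[O-]` and `CO[C@@H]1ON=C(Br)[C@H]1[N+](=O)[O-]`, and for these the reaction energy in electronic energy between the separate, relaxed molecules of the two sides at ωB97M-V/def2-TZVP//B3LYP-D3(BJ)/def2-SVP in the gas phase on the nitro-bearing carbon at oxygen path, -48.7 kcal/mol, is higher than that on the nitro-bearing carbon at carbon path, -53.7 kcal/mol.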